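The forecaster's first thought on seeing `CC1(O)C[CH:2](N)[CH:8]1[OH:4]` and `CC(O)(C[CH2:2]N)[CH:8]=[O:4]` would be about the shape of the hydrogen shift. Reading the drawings myself before going on: the reactant is a four-membered carbon ring. C8 carries the hydroxyl group with O4 and H4, and the neighbouring ring carbon C2 carries the amino group. In the product the ring is open, C8 and O4 are an aldehyde group, and C2 is a methylene carbon holding the former H4. The bookkeeping is short. C2-H4 forms, O4-H4 breaks, C2-C8 breaks, and C8-O4 rises to a double bond. The reacting atoms O4, H4, C2 and C8 form a ring of four atoms.

Now the forecast. The forecaster reasoned that a hydrogen shared between an oxygen and a carbon across the breaking carbon-carbon bond should have poor overlap, so the barrier should start out high. It reasoned that opening the small ring would take some of that cost away again. It thought that the new carbonyl group would help as well. The amino group on C2 was expected to steady whatever negative or radical character might build up there. The forecaster judged that the carbon next to C8, with its methyl and hydroxyl groups, would add no extra cost. From these points the forecaster concluded that the barrier should be high yet thermally reachable.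

On geometry, the forecaster expected the hydrogen to have moved a good way off the oxygen at the saddle point. It reasoned that the carbonyl group could form only once the ring bond was largely gone, so that bond should be strongly stretched. With both coordinates expected to lie away from their reactant values, the forecaster judged that the saddle point should sit past the midpoint.

Now the calculation, geometry at the start of my list. The hydroxyl bond begins with an O4-H4 distance of 0.97 Å at the reactant end of the path. At the saddle point the optimised structure has an O4-H4 distance of 1.33 Å at the transition state. On this bond, the forecast of 1.30 Å for O4-H4 came out 0.03 Å too short, which counts as a hit.

The ring bond is the next thing to check. It starts from a C2-C8 distance of 1.55 Å at the reactant end of the path, and the saddle point shows a C2-C8 distance of 1.95 Å at the transition state. The forecast of 2.15 Å for C2-C8 came out 0.20 Å too long.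

The new bond to carbon completes the set of lengths: there is a C2-H4 distance of 1.58 Å, to be set beside a C2-H4 distance of 1.11 Å at the product end of the path. The vibration that carries the molecule over the top has a single imaginary frequency of 1897i cm-1. Within that mode, of the stretching of the three forming and breaking bonds in the imaginary mode, C2-H4 makes up 57%, and of the stretching of the three forming and breaking bonds in the imaginary mode, O4-H4 makes up 43%. For the ring bond, of the stretching of the three forming and breaking bonds in the imaginary mode, C2-C8 makes up 1%.

How high is the climb? A note on conventions, to save myself looking it up again: the level is M06-2X/def2-TZVP//B3LYP-D3(BJ)/def2-SVP in the gas phase and the energies are given in electronic energy, unless something else is named; a barrier is counted from the minimum at the reactant end of the path. For the hydrogen shift with ring opening the result is a barrier in electronic energy above the minimum at the reactant end of the path at M06-2X/def2-TZVP//B3LYP-D3(BJ)/def2-SVP in the gas phase that comes to 76.3 kcal/mol. Regarding that height, the blind forecast of 48.0 kcal/mol for the barrier in electronic energy above the minimum at the reactant end of the path at M06-2X/def2-TZVP//B3LYP-D3(BJ)/def2-SVP in the gas phase came out 28.3 kcal/mol too low. The two ends of the path are linked by a -7.4 kcal/mol reaction energy in electronic energy between the minima at the two ends of the path at M06-2X/def2-TZVP//B3LYP-D3(BJ)/def2-SVP in the gas phase.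

What remains is how far each bond has come at the top. A second convention note: charges are IAO charges and bond orders are Wiberg bond orders in the IAO basis, at B3LYP-D3(BJ)/def2-SVP. For the hydroxyl bond, O4-H4 has made 71% of its change in bond order at the transition state. For the ring bond, C2-C8 has made 53% of its change in bond order. For the new bond to C2, C2-H4 has made 18% of its change in bond order. Across the set, on average the three forming and breaking bonds stand at 47% of their change in bond order. Where the saddle point lies on the path: the blind forecast that the transition state would be late does not hold: this is a central transition state.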